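`Cl[C:1]([CH:4]=[CH2:5])=[CH2:7].CC[C:9](C)=[S:8]`

Bonds to make: C5-C9 and C7-S8, both new on the product side of `Cl[C:1]([CH:4]=[CH2:5])=[CH2:7].CC[C:9](C)=[S:8]>>CC[C@:9]1(C)[CH2:5][CH:4]=[C:1](Cl)[CH2:7][S:8]1`. The step drawn here, read from left to right, is a hetero-Diels-Alder reaction of a diene with a thiocarbonyl compound. The left side holds two molecules. One is the diene, a chain of four carbons running C7, C1, C4, C5, with double bonds C1-C7 and C5-C4 joined through the single bond C4-C1. Chlorine sits on C1, C4 carries one hydrogen, and C5 and C7 are the two methylene ends. The other molecule is the thiocarbonyl compound: C9 is double-bonded to S8 and carries a methyl and an ethyl group. The right side is one molecule, a ring of six atoms: S8, C7, C1, C4, C5, C9. Now the changes in the old bonds. C5-C4 drops to a single bond. C1-C7 drops to a single bond. C9-S8 drops to a single bond. C4-C1 rises to a double bond, the one double bond of the ring. S8, a terminal atom on the left, has two carbon neighbours on the right, C9 and C7. C9 bears four different groups, S8, C5, methyl and ethyl, and is a stereocentre, drawn as one enantiomer. The comparison is of electronic energies in the gas phase; by reaction energy is meant the difference between the separate, relaxed molecules of the two sides; the two levels differ in how the energy is computed, not in the structures: the geometries are those of B3LYP-D3(BJ)/def2-SVP. The reaction energy of this step is -39.2 kcal/mol at B3LYP-D3(BJ)/def2-SVP, -33.4 kcal/mol at B3LYP-D3(BJ)/def2-TZVP; the shift is +5.8 kcal/mol. In this class, with 160 steps counted, the median shift is +5.4 kcal/mol, with eight of ten between +4.4 kcal/mol and +6.3 kcal/mol; this step is among those counted and lies inside that span. With a further step of this class in hand, add 5.4 kcal/mol to the value at B3LYP-D3(BJ)/def2-SVP, and the result estimates that step's reaction energy at B3LYP-D3(BJ)/def2-TZVP, give or take 1.0 kcal/mol, as far as that span reaches from the median; such a margin covers the move from one level to the other and says nothing of the error left at the second. On this step: -39.2 kcal/mol plus 5.4 kcal/mol gives -33.8 kcal/mol, against -33.4 kcal/mol at B3LYP-D3(BJ)/def2-TZVP; the two values lie 0.4 kcal/mol apart, inside the margin; the rule aside, 5.8 kcal/mol separates the value at B3LYP-D3(BJ)/def2-SVP from the value at B3LYP-D3(BJ)/def2-TZVP. With the geometries unchanged, a better level, ωB97M-V/def2-TZVP, gives this step a reaction energy of -41.2 kcal/mol.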